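Look at `[NH2:7][c:9]1[c:1]([OH:4])ccn1N` before anything else. You see a five-membered ring with one ring nitrogen, and that nitrogen carries an amino group. Next to it in the ring stands C9, which bears a second amino group through N7. The neighbour of C9 is C1, and C1 bears the hydroxyl group, O4 with H4. The two reacting hydrogens, H7 on N7 and H4 on O4, therefore hang on groups attached to adjacent ring carbons.

What has to happen to reach `[H]/[N:7]=[C:9]1\[C:1](=[O:4])C=CN1N` and `[H][H]`? N7-H7 breaks and O4-H4 breaks, and the two freed hydrogens join: H4-H7 forms. In the drawn product C9-N7 rises to a double bond and C1-O4 rises to a double bond as well, giving an imine beside a ketone. Here is the whole step with its labels: `Nn1cc[c:1]([OH:4])[c:9]1[NH2:7]>>[H][H].[H]/[N:7]=[C:9]1/N(N)C=C[C:1]1=[O:4]`. Which atoms are involved at the saddle point? Follow them round: H7, N7, C9, C1, O4, H4. At the transition state the reacting atoms form a ring of six atoms.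

Now you need an energy, and an energy needs a convention. For everything that comes next, the level is B3LYP-D3(BJ)/def2-SVP in the gas phase and the energies are given in electronic energy, unless something else is named; a barrier is counted from the minimum at the reactant end of the path. The saddle point and the minima on both sides were optimised there, and each of the other levels is a single point on those geometries.

How high is the barrier, and how far does the number differ from one level to another? In the calculation, on the geometries optimised at B3LYP-D3(BJ)/def2-SVP, the saddle point's and those of the minima on both sides, the barrier in electronic energy above the minimum at the reactant end of the path in the gas phase comes to 60.8 kcal/mol at B3LYP-D3(BJ)/def2-SVP, 62.3 kcal/mol at B3LYP/def2-SVP, 72.8 kcal/mol at M06-2X/def2-TZVP and 70.8 kcal/mol at ωB97M-V/def2-TZVP.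

What about the two ends of the path? At the geometry's own level you find a reaction energy in electronic energy between the minima at the two ends of the path at B3LYP-D3(BJ)/def2-SVP in the gas phase that comes to 17.6 kcal/mol. Leave out the dispersion term and you get a reaction energy in electronic energy between the minima at the two ends of the path at B3LYP/def2-SVP//B3LYP-D3(BJ)/def2-SVP in the gas phase that comes to 17.2 kcal/mol. Then comes a reaction energy in electronic energy between the minima at the two ends of the path at M06-2X/def2-TZVP//B3LYP-D3(BJ)/def2-SVP in the gas phase that comes to 24.0 kcal/mol. The remaining single point yields a reaction energy in electronic energy between the minima at the two ends of the path at ωB97M-V/def2-TZVP//B3LYP-D3(BJ)/def2-SVP in the gas phase that comes to 21.5 kcal/mol.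

Now set each barrier against the starting level, in the same order. To begin, going from B3LYP-D3(BJ)/def2-SVP to B3LYP/def2-SVP//B3LYP-D3(BJ)/def2-SVP, in electronic energy in the gas phase, raises the barrier, counted from the minimum at the reactant end of the path, by 1.5 kcal/mol. Next, going from B3LYP-D3(BJ)/def2-SVP to M06-2X/def2-TZVP//B3LYP-D3(BJ)/def2-SVP, in electronic energy in the gas phase, raises the barrier, counted from the minimum at the reactant end of the path, by 12.0 kcal/mol. And to finish, going from B3LYP-D3(BJ)/def2-SVP to ωB97M-V/def2-TZVP//B3LYP-D3(BJ)/def2-SVP, in electronic energy in the gas phase, raises the barrier, counted from the minimum at the reactant end of the path, by 10.1 kcal/mol.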